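`CO[c:7]1o[cH:8][cH:2][cH:6]1.C/[CH:3]=[CH:9]/C#N>>CO[C@:7]12O[C@H:8]([CH:2]=[CH:6]1)[C@H:3](C)[C@H:9]2C#N`

`Cl[c:7]1o[cH:8][cH:2][cH:6]1.C/[CH:3]=[CH:9]/C#N>>C[C@@H:3]1[C@H:8]2O[C@:7](Cl)([CH:6]=[CH:2]2)[C@H:9]1C#N`

Read from left to right, both reactions drawn here are of one class: each is a Diels-Alder reaction.

The single change between the two structures is the group on C7 of the furan ring: a methoxy group in the methoxy member, a chlorine atom in the chloro member. Everything else is common to the pair. In each furan the ring oxygen stands between C7 and C8, and C6 and C2 complete the five-membered ring; C7-C6 and C2-C8 are drawn as its double bonds, joined by the single bond C6-C2. The partner in both reactions is crotononitrile, whose trans double bond C9-C3 bears the cyano group on C9 and the methyl group on C3. Two bonds form, C7-C9 and C8-C3, and none breaks. C7-C6, C2-C8 and C9-C3 each drop to a single bond, and C6-C2 rises to a double bond. The changed group therefore sits directly on a reacting atom, C7, one end of the new bond C7-C9. Each product is bicyclic: a six-membered carbon ring made of C7, C6, C2, C8, C3 and C9, bridged between C7 and C8 by the former ring oxygen. C7 is now a bridgehead that carries the methoxy group or the chlorine atom. In both members the reacting atoms form a ring of six atoms at the transition state, which is exo.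

Either member's barrier starts from the separated molecules; at 1.0 kcal/mol or less a gap counts as too close to call; the numbers compared are barriers at B3LYP-D3(BJ)/def2-SVP in the gas phase; both kinds of energy are computed on one set of geometries, optimised at B3LYP-D3(BJ)/def2-SVP, with the harmonic frequencies from there; 298.15 K and 1 atm, ideal gas, are the conditions of the free energies; from two separated molecules a barrier in free energy also counts the free motion that is lost when the two move as one at the saddle point, which the electronic energy leaves out.

In electronic energy one finds a barrier of 12.5 kcal/mol for the methoxy member and of 18.2 kcal/mol for the chloro member; the methoxy member's is the lower by 5.7 kcal/mol.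

In free energy the calculation gives 27.0 kcal/mol for the methoxy member and 32.9 kcal/mol for the chloro member: the methoxy member has the lower barrier, by 5.9 kcal/mol.

From electronic energy to free energy the methoxy member's barrier moves by +14.5 kcal/mol and the chloro member's by +14.7 kcal/mol; the chloro member's barrier less the methoxy member's makes a gap of +5.7 kcal/mol before the change and of +5.9 kcal/mol after, a move of 0.2 kcal/mol.

Over 3,505 counted pairs, made of 3,749 reactions of this class, the median size of a barrier's move is 15.0 kcal/mol, that of a gap's move 0.3 kcal/mol; 0.7 kcal/mol or less is the move of eight gaps in ten; counted over the 2,051 pairs whose gap is called in electronic energy: the same order in free energy in 1,832, the other order in 1, too close to call in 218; this pair is one of those counted.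

For a further pair of this class, the estimate of the gap in free energy is the gap in electronic energy, to within 0.7 kcal/mol in eight cases of ten; against a gap's 0.3 kcal/mol, a barrier's own median move is 15.0 kcal/mol: twice as much or more; these numbers are on the change of the kind of energy alone, not on how true the harmonic treatment is.

This pair's own move of the gap, 0.2 kcal/mol, lies within the 0.7 kcal/mol that covers eight cases of ten; the order of the two holds, with the methoxy member the lower in electronic energy as in free energy.

How often such an estimate holds was counted on some computed cases of the class; for further cases it may hold less often.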